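`C[C:3](C)(/[CH:1]=[CH:7]/c1ccoc1)[S:8][C:9]#[N:2]`

C3 is a quaternary carbon: it bears two methyl groups, the sulfur S8 and the alkene carbon C1. C1 is double-bonded to C7, and C7 carries the furan ring. S8 holds the cyano group, whose carbon C9 is triple-bonded to N2. The step as drawn is `C[C:3](C)(/[CH:1]=[CH:7]/c1ccoc1)[S:8][C:9]#[N:2]>>C[C:3](C)=[CH:1][C@H:7](c1ccoc1)[N:2]=[C:9]=[S:8]`. As drawn, from left to right, this step is a [3,3]-sigmatropic rearrangement of an allylic cyanate or thiocyanate to an isocyanate or isothiocyanate. On the way to the product, N2-C7 forms, S8-C3 breaks, C1-C7 drops to a single bond, C9-N2 drops to a double bond, C3-C1 rises to a double bond and C9-S8 rises to a double bond.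

How high is the barrier of this step, and which number does that word mean? How far does the number move when the kind of energy changes, when the level of theory changes, and when the medium changes? What follows is electronic energy at ωB97M-V/def2-TZVP on geometries from B3LYP-D3(BJ)/def2-SVP in the gas phase, with each barrier counted from the reactant at its lowest located minimum, wherever nothing else is named. For the saddle point, whose reacting atoms form a ring of six atoms, the calculation gives a 22.6 kcal/mol barrier in electronic energy above the reactant at its lowest located minimum at ωB97M-V/def2-TZVP//B3LYP-D3(BJ)/def2-SVP in the gas phase.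

The next kind of energy brings a 21.9 kcal/mol barrier in electronic energy with zero-point energy above the reactant at its lowest located minimum at ωB97M-V/def2-TZVP//B3LYP-D3(BJ)/def2-SVP in the gas phase. Beside it stands a 21.7 kcal/mol barrier in enthalpy above the reactant at its lowest located minimum at ωB97M-V/def2-TZVP//B3LYP-D3(BJ)/def2-SVP in the gas phase. Thermal terms and entropy then give a 22.1 kcal/mol barrier in free energy (harmonic, 1 atm) above the reactant at its lowest located minimum at ωB97M-V/def2-TZVP//B3LYP-D3(BJ)/def2-SVP in the gas phase. The treatment of low modes after Grimme places the entropy of each vibration between that of a harmonic oscillator and that of a free rotor, nearer the rotor the softer the vibration, while zero-point energy and enthalpy stay harmonic. This treatment yields a 21.8 kcal/mol barrier in free energy (low modes after Grimme, 1 atm) above the reactant at its lowest located minimum at ωB97M-V/def2-TZVP//B3LYP-D3(BJ)/def2-SVP in the gas phase. The standard state comes last among the kinds of energy. The harmonic treatment then gives a 22.1 kcal/mol barrier in free energy (harmonic, 1 M) above the reactant at its lowest located minimum at ωB97M-V/def2-TZVP//B3LYP-D3(BJ)/def2-SVP in the gas phase. The low-mode treatment gives a 21.8 kcal/mol barrier in free energy (low modes after Grimme, 1 M) above the reactant at its lowest located minimum at ωB97M-V/def2-TZVP//B3LYP-D3(BJ)/def2-SVP in the gas phase.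

The same geometries can also be taken through other levels, and set against B3LYP-D3(BJ)/def2-SVP, B3LYP-D3(BJ)/6-31G(d)//B3LYP-D3(BJ)/def2-SVP lowers the barrier, counted from the reactant at its lowest located minimum, by 1.4 kcal/mol; both barriers are in electronic energy in the gas phase. In the second comparison, set against B3LYP-D3(BJ)/def2-SVP, M06-2X/6-311+G(d,p)//B3LYP-D3(BJ)/def2-SVP raises the barrier, counted from the reactant at its lowest located minimum, by 7.7 kcal/mol; both barriers are in electronic energy in the gas phase. Side by side, the barrier in electronic energy above the reactant at its lowest located minimum in the gas phase, always with the saddle point and the minima on both sides as optimised at B3LYP-D3(BJ)/def2-SVP, comes to 13.8 kcal/mol at B3LYP-D3(BJ)/def2-SVP, 12.4 kcal/mol at B3LYP-D3(BJ)/6-31G(d), 21.5 kcal/mol at M06-2X/6-311+G(d,p) and 22.6 kcal/mol at ωB97M-V/def2-TZVP.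

For the first solvent, at B3LYP-D3(BJ)/def2-SVP, in electronic energy, a conductor-like polarizable continuum model of toluene in place of the gas phase lowers the barrier, counted from the reactant at its lowest located minimum, by 1.1 kcal/mol, and at B3LYP-D3(BJ)/def2-SVP, in electronic energy, the SMD (solvation model based on density) continuum model of toluene in place of the gas phase lowers the barrier, counted from the reactant at its lowest located minimum, by 1.8 kcal/mol. For the second solvent, at B3LYP-D3(BJ)/def2-SVP, in electronic energy, a conductor-like polarizable continuum model of acetonitrile in place of the gas phase lowers the barrier, counted from the reactant at its lowest located minimum, by 2.2 kcal/mol, and at B3LYP-D3(BJ)/def2-SVP, in electronic energy, the SMD (solvation model based on density) continuum model of acetonitrile in place of the gas phase lowers the barrier, counted from the reactant at its lowest located minimum, by 3.0 kcal/mol.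

There remains the place where the step leads. The step shows a reaction energy that comes to -5.6 kcal/mol in electronic energy between the minima at the two ends of the path at B3LYP-D3(BJ)/def2-SVP in the gas phase. It also shows a reaction energy that comes to 0.0 kcal/mol in electronic energy between the minima at the two ends of the path at ωB97M-V/def2-TZVP//B3LYP-D3(BJ)/def2-SVP in the gas phase.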